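Here is the step: `[N:9]1=[C:2]([O:1][CH2:7][CH3:8])[CH2:4]1>>[N:9]#[C:2][CH2:4][CH3:8].[O:1]=[CH2:7]`. Which bonds change along the way, and how high is the barrier?

Let us start with what the drawing tells us. C2 carries an ethoxy group: O1 is bonded to C2, C7 is the methylene carbon on O1, and C8 is the methyl carbon at the end of the chain. C2 also sits in a three-membered ring with N9 and C4, and C2-N9 is drawn as a double bond. C4 is the methylene carbon of that ring. Now compare the two sides. In `[CH3:8][CH2:4][C:2]#[N:9]`, C8 is bonded to C4: C4-C8 forms. C7-C8, C2-O1 and the ring bond C4-N9 break. That makes three bonds breaking and one forming. C7-O1 rises to a double bond in `C=O`, and C2 with N9 ends up as the cyano group.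

What would one expect from the structures alone? The forecaster reasoned that the barrier would come from three bonds rupturing at once. It thought that a migrating carbon would bridge poorly. The forecaster expected the lone pair on N9 to push C2-O1 open, and it expected that change to run ahead of the forming C4-C8. The forecaster expected the ring opening to come before the methyl transfer, and it reasoned that the path would fall into two stages. The forecaster judged that the transition state would sit midway along the path.

Now to the calculation. Energies are given in electronic energy at B3LYP-D3(BJ)/def2-SVP in the gas phase, unless something else is named, and a barrier is counted from the minimum at the reactant end of the path. The bond orders are of Wiberg's kind, in the IAO basis. The atoms to watch on the climb are C4, C8 and N9. At 50% of the stretch of the path in which the bonds change the electronic energy at B3LYP-D3(BJ)/def2-SVP in the gas phase is 81.8 kcal/mol above the minimum at the reactant end of the path, with C4-C8 at 1.90 Å (bond order 0.49), C7-C8 at 1.80 Å (0.71), C2-O1 at 1.51 Å (0.74), C4-N9 at 2.33 Å (0.30).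

Where does the transition state lie? The transition state comes at 53% of the stretch of the path in which the bonds change. The blind forecast that the transition state would be central holds: judged by how far the bond changes have come at the transition state, 52% on average (under 40% early, over 60% late), the transition state is central; the per cent of the stretch says where it lies on the way, which is another measure.

How high is that saddle point? Recalculated on the same geometry, the step has a barrier in electronic energy above the minimum at the reactant end of the path at ωB97M-V/def2-TZVP//B3LYP-D3(BJ)/def2-SVP in the gas phase that comes to 87.3 kcal/mol. Beside it stands a barrier in electronic energy above the minimum at the reactant end of the path at B3LYP-D3(BJ)/def2-SVP in the gas phase that comes to 82.5 kcal/mol. The blind forecast of 60.0 kcal/mol for the barrier in electronic energy above the minimum at the reactant end of the path at B3LYP-D3(BJ)/def2-SVP in the gas phase lies 22.5 kcal/mol under the calculated value.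

Do the bonds change together or one after the other? Along the path C2-O1 lags behind C4-N9, and along the path C7-C8 lags behind C4-N9. Put the ring bond C4-N9 and the ethoxy bond C2-O1 on one scale: C4-N9 is half changed at 39% of the stretch of the path in which the bonds change, while C2-O1 is half changed at 63% of that stretch. As for the carbon-oxygen bond and the new bond at C4, the blind forecast that C2-O1 would change before C4-C8 along the path is one that the numbers lean against: they put C4-C8 ahead, though not by enough on every measure for a firm call. The forecast that the path would run in two stages does not hold: along the path the bonds change in one stage.

The next bonds to look at are C7-C8 and C2-O1. At 100% of the stretch of the path in which the bonds change the electronic energy at B3LYP-D3(BJ)/def2-SVP in the gas phase is 24.8 kcal/mol above the minimum at the reactant end of the path, with C4-C8 at 1.56 Å (bond order 1.01), C7-C8 at 2.31 Å (0.07), C2-O1 at 1.93 Å (0.16), C4-N9 at 2.55 Å (0.03). The point at 100% of that stretch is not the path's end: its energy stands 50.7 kcal/mol above the minimum at the product end of the path. The whole step has a reaction energy in electronic energy between the minima at the two ends of the path at B3LYP-D3(BJ)/def2-SVP in the gas phase that comes to -25.9 kcal/mol.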